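`CC(=O)N(C)[C@H:1](C)[CH2:5][O:6][C:8](C)=[O:4]`

Six reacting atoms, H1, C1, C5, O6, C8 and O4, make up the ring in which the bonds change at the saddle point of this step: `CC(=O)N(C)[C@H:1](C)[CH2:5][O:6][C:8](C)=[O:4]>>C[C:8]([OH:4])=[O:6].CC(=O)N(C)[C:1](C)=[CH2:5]`. The step drawn here, read from left to right, is an ester pyrolysis (syn elimination of an acid from a carboxylic or carbonic ester).

The reactant, `C[C:8](=[O:4])[O:6][CH2:5][C@@H:1](C)N(C)C(C)=O`, is an acetate ester. Its carbonyl carbon C8 bears a methyl group, the carbonyl oxygen O4 and the ester oxygen O6, and O6 is bonded in turn to the methylene carbon C5. C5 is bonded to C1, a stereocentre that carries H1, a methyl group and a nitrogen atom. That nitrogen is an amide nitrogen: it bears a methyl group of its own and an acetyl group, and neither of these groups belongs to the ring of reacting atoms. The methyl groups on C1 and C8 stand outside that ring as well.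

Two bonds break in the step: H1-C1 and C5-O6. One bond forms: H1-O4. Three other bonds change their order as drawn: C1-C5 rises to a double bond, O6-C8 rises to a double bond, and C8-O4 drops to a single bond.

Two molecules stand on the right. In `C[C:8](=[O:6])[OH:4]`, acetic acid, O4 now bears the former H1, and O6 is the carbonyl oxygen on C8. In `[CH2:5]=[C:1](C)N(C)C(C)=O`, the new double bond joins C5, now a terminal methylene carbon, to C1, which now bears the methyl group and the amide nitrogen and has lost its hydrogen; the stereocentre of the reactant is gone.

In this class one molecule passes through the saddle point; level, geometries and harmonic frequencies: B3LYP-D3(BJ)/def2-SVP, gas phase; both barriers count from the reactant at its lowest located minimum. Zero-point energy is what a molecule's vibrations keep at absolute zero; a barrier takes in its change from starting point to saddle point. A correction of -5.5 kcal/mol leads from 50.5 kcal/mol in electronic energy to 45.0 kcal/mol with zero-point energy. 208 reactions of the class are counted: their median correction is -4.7 kcal/mol, and four of five run from -5.1 kcal/mol to -4.2 kcal/mol. A margin of 0.5 kcal/mol around the electronic barrier less 4.7 kcal/mol took in at least four in five of these reactions: keep it for a further reaction. What the median correction gives here, 45.8 kcal/mol, misses the computed 45.0 kcal/mol by 0.8 kcal/mol: outside the margin.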